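In `COC(OC)/[CH:8]=[CH:1]/[CH2:9][N:7]=[N+:2]=[N-:5]>>COC(OC)[C@H:8]([CH:1]=[CH2:9])[N:5]=[N+:2]=[N-:7]`, N5-C8 is the bond that has to form and N7-C9 the bond that has to break.

The step drawn here, read from left to right, is a [3,3]-sigmatropic shift of an allylic azide (Winstein rearrangement).

What is the reactant? It is an open chain. At one end stands a carbon bearing one hydrogen and two methoxy groups, and that carbon is joined to C8. C8 and C1 each bear one hydrogen and share a double bond, drawn trans. C1 is joined to C9, a methylene carbon, and C9 carries the azide through N7.

How is the azide drawn? Its three nitrogens are linked in the order N7, N2, N5. N2 carries the positive formal charge, and N5, the terminal atom, carries the negative one. N7-N2 and N2-N5 are drawn as double bonds in the reactant and in the product alike.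

Which atoms take part? Six atoms form the reacting chain: N5, N2, N7, C9, C1 and C8. Its two ends, N5 and C8, are the atoms that become bonded. The carbon with the two methoxy groups lies outside this chain, attached to C8.

What happens between the carbons? C1-C8 drops to a single bond. C9-C1 rises to a double bond.

What is new in the product? C8 now bears the azide through N5, beside its hydrogen, C1 and the carbon with the two methoxy groups, and it is drawn as a stereocentre. C9 is now a methylene end, and N7 is now the terminal nitrogen, with the negative formal charge.

Geometries from B3LYP-D3(BJ)/def2-SVP; on them electronic energies in the gas phase, barriers from the reactant at its lowest located minimum.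

This step's barrier reads 27.1 kcal/mol at B3LYP/def2-SVP and 24.4 kcal/mol at B3LYP-D3(BJ)/def2-SVP, a move by -2.7 kcal/mol.

Eight of ten of the 54 steps of its class computed alike show a move between -3.1 kcal/mol and -2.2 kcal/mol, with a median of -2.7 kcal/mol: this step lies inside that span.

A next step of this class computed alike: its barrier at B3LYP/def2-SVP plus the class's median, give or take 0.5 kcal/mol, is what to expect at B3LYP-D3(BJ)/def2-SVP: it held in eight of ten or more of these steps.

For this step the sum is 24.4 kcal/mol and the barrier at B3LYP-D3(BJ)/def2-SVP 24.4 kcal/mol: 0.0 kcal/mol apart, within the allowance; with nothing added the two barriers lie 2.7 kcal/mol apart; this step is one of the 54 steps counted.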